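`Brc1ccc([CH2:9][C:8][Cl:2])cc1`

I start with what is drawn. C8 carries chlorine and is joined to C9, and those are its only two neighbours. C9 carries a benzene ring with bromine at the position opposite, plus two hydrogens, and one of those hydrogens is H9. On the other side of the arrow, C8 carries chlorine and the former H9, and C9 keeps the ring and one hydrogen. Here is the step: `Brc1ccc([CH2:9][C:8][Cl:2])cc1>>Brc1ccc(/[CH:9]=[CH:8]\[Cl:2])cc1`.

I go through the bonds one at a time. H9-C8 forms. H9-C9 breaks. C9-C8 rises to a double bond. The ring stays on C9 and the chlorine stays on C8. That settles the atoms involved. The step drawn here, read from left to right, is a 1,2-shift of hydrogen in a singlet carbene.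

Now I write down what is open. How high is the barrier of this step? From which point do I count it? Does the figure move when I change the level of theory and keep the structures? Where does the step end in energy?

I need a number now, and a convention to go with it. What follows is electronic energy at ωB97M-V/def2-TZVP on geometries from B3LYP-D3(BJ)/def2-SVP in the gas phase wherever nothing else is named, with each barrier counted from the reactant at its lowest located minimum. The calculation puts this step at a barrier of 10.3 kcal/mol in electronic energy above the reactant at its lowest located minimum at ωB97M-V/def2-TZVP//B3LYP-D3(BJ)/def2-SVP in the gas phase.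

Next I change the zero. The minimum at the reactant end of the path is a starting point of its own. Counted from there, the calculation has a barrier of 10.2 kcal/mol in electronic energy above the minimum at the reactant end of the path at ωB97M-V/def2-TZVP//B3LYP-D3(BJ)/def2-SVP in the gas phase.

Now the level of theory. Keeping the structures of the saddle point and of the minima on both sides as B3LYP-D3(BJ)/def2-SVP gave them, the barrier in electronic energy above the reactant at its lowest located minimum in the gas phase is 9.6 kcal/mol at B3LYP-D3(BJ)/def2-SVP, 10.6 kcal/mol at B3LYP-D3(BJ)/def2-TZVP, 9.1 kcal/mol at M06-2X/def2-TZVP, 10.4 kcal/mol at ωB97X-D/def2-TZVP and 10.3 kcal/mol at ωB97M-V/def2-TZVP.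

I take two of these and set each against the level of the geometry. Going from B3LYP-D3(BJ)/def2-SVP to M06-2X/def2-TZVP//B3LYP-D3(BJ)/def2-SVP, in electronic energy in the gas phase, moves the barrier, counted from the reactant at its lowest located minimum, by 0.5 kcal/mol, which counts as about the same. I do the same for the other one. Going from B3LYP-D3(BJ)/def2-SVP to ωB97X-D/def2-TZVP//B3LYP-D3(BJ)/def2-SVP, in electronic energy in the gas phase, moves the barrier, counted from the reactant at its lowest located minimum, by 0.8 kcal/mol, which counts as about the same.

That leaves the end of the step, so I turn to the product side.

I note a reaction energy in electronic energy between the minima at the two ends of the path at B3LYP-D3(BJ)/def2-SVP in the gas phase that comes to -64.5 kcal/mol. I also note a reaction energy in electronic energy between the minima at the two ends of the path at ωB97M-V/def2-TZVP//B3LYP-D3(BJ)/def2-SVP in the gas phase that comes to -59.2 kcal/mol.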